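How far can the drawn structures alone carry you toward the barrier and the transition state of this step?

Start with what the forecaster could see: the structures, the bonds that change, the level, the medium and the question asked. It could see no number of the calculation, so it had no length, no energy and no charge to lean on. The step as drawn is `Fc1cc(F)cc([C:5]([CH:10]=[C:4]=[O:1])=[O:2])c1.C1C[C:6](=[O:3])C1>>Fc1cc(F)cc([C:5]2=[CH:10][C:4](=[O:1])[O:3][C:6]3(CCC3)[O:2]2)c1`.

The step drawn here, read from left to right, is a [4+2] cycloaddition of an alpha-oxoketene with a carbonyl compound to a 1,3-dioxin-4-one.

Partner A is `[O:1]=[C:4]=[CH:10][C:5](=[O:2])c1cc(F)cc(F)c1`, which bears O1, O2, C4, C5 and C10, and partner B is `[O:3]=[C:6]1CCC1`, which bears O3 and C6.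

Read the drawing slowly. In partner A, the central ketene carbon C4 carries O1 and is joined to C10, and C10 is joined to C5, which bears O2 and the ring with its two fluorines. In partner B, C6 is the carbonyl carbon and O3 its oxygen. Partner B is a four-membered ring ketone. Two bonds form, O2-C6 and C4-O3. On the way to the product, C5-C10 rises to a double bond, while O2-C5, C10-C4 and C6-O3 each drop to a single bond. The product carries a new six-membered ring with two oxygens next to the same carbon.

Now follow the forecaster's reasoning. The forecaster reasoned that C4 would be the most electrophilic site and that O3 would be the natural nucleophile. The forecaster argued that the fluorines would sharpen C4 by pulling density through the carbonyl at C5. Contact at C4-O3 should then be the more advanced one, while O2-C6 should trail, since O2 would be a weak nucleophile. The forecaster judged that the in-plane arrangement of orbitals would ease the cyclic approach. It reasoned that C6 would relax on turning tetrahedral and that its exposed carbonyl would help as well. From this the forecaster arrived at a firm figure for the barrier above the complex. For the geometry, the forecaster pictured C4-O3 as the shorter of the two contacts and O2-C6 as the longer. The forecaster concluded that the transition state would be central, since C4-O3 would be substantially formed while O2-C6 would stay loose.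

Now to the calculation, beginning with the geometry of the saddle point. The optimised structure has an O2-C6 distance of 2.25 Å at the transition state. The forecast of 2.05 Å for O2-C6 was 0.20 Å too short.

Next comes the contact to the ketene carbon, where the same structure has a C4-O3 distance of 1.90 Å. The forecast of 1.80 Å for C4-O3 was 0.10 Å too short, which counts as a hit.

For scale, the finished ring has an O2-C6 distance of 1.43 Å at the product end of the path and a C4-O3 distance of 1.38 Å.

How high is the pass? Energies are given in electronic energy at B3LYP-D3(BJ)/def2-SVP in the gas phase, unless something else is named, and a barrier is counted from the complex of the two partners. Recomputing the energy on the same structures yields a 10.5 kcal/mol barrier in electronic energy above the complex of the two partners at M06-2X/6-311+G(d,p)//B3LYP-D3(BJ)/def2-SVP in the gas phase. A further functional yields an 8.2 kcal/mol barrier in electronic energy above the complex of the two partners at ωB97X-D/def2-SVP//B3LYP-D3(BJ)/def2-SVP in the gas phase. Another entry in this comparison is a 7.0 kcal/mol barrier in electronic energy above the complex of the two partners at B3LYP/6-31G(d)//B3LYP-D3(BJ)/def2-SVP in the gas phase. The optimisation's own energies come to a 6.1 kcal/mol barrier in electronic energy above the complex of the two partners at B3LYP-D3(BJ)/def2-SVP in the gas phase. The blind forecast of 12.0 kcal/mol for the barrier in electronic energy above the complex of the two partners at B3LYP-D3(BJ)/def2-SVP in the gas phase was 5.9 kcal/mol too high.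

The step as a whole comes with a -21.4 kcal/mol reaction energy in electronic energy between the minima at the two ends of the path at B3LYP-D3(BJ)/def2-SVP in the gas phase.

What do the two partners pay at the saddle point? Partner A carries an electronic distortion energy of partner A of 16.6 kcal/mol at B3LYP-D3(BJ)/def2-SVP in the gas phase. Partner B carries an electronic distortion energy of partner B of 2.7 kcal/mol at B3LYP-D3(BJ)/def2-SVP in the gas phase. Against these stands an electronic interaction energy of -22.4 kcal/mol between the two distorted partners at the transition state at B3LYP-D3(BJ)/def2-SVP in the gas phase.

The frontier orbitals come next. The gap from the HOMO of partner A to the LUMO of partner B at B3LYP-D3(BJ)/def2-SVP, 6.5 eV, is larger than the gap from the HOMO of partner B to the LUMO of partner A at B3LYP-D3(BJ)/def2-SVP, 4.5 eV.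

Now the electrons and the bonds. Charges are IAO charges and bond orders are Wiberg bond orders in the IAO basis. Partner A has taken up 0.17 e of charge at the transition state, and partner B has given up 0.17 e of charge at the transition state.

The two forming bonds show a bond order of 0.13 for O2-C6 at the transition state and a bond order of 0.33 for C4-O3. Among the bonds of the old framework, the saddle point has a bond order of 1.22 for C5-C10, a bond order of 1.59 for O2-C5 and a bond order of 1.42 for C10-C4.

How far have the new bonds come on their way to the product? O2-C6 has made 14% of its change in bond order. C4-O3 has made 33% of its change in bond order. The two forming bonds have made 24% of their change in bond order on average. The blind forecast that the transition state would be central does not hold: this is an early transition state.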